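How high is the barrier when this nickel alkyl, with an ester on the carbon at the metal, passes a hydrogen to nickel? The step is drawn in full here: `[Ni:5]([Br:3])(<-[C:4]1N(c2c(cc(cc2C)C)C)CCN1c1c(C)cc(cc1C)C)[C@@H:2]([CH2:1]c1cc(Br)c2-c1ccccc2)C(=O)OC>>[NiH:5]<-1(<-[C:4]2N(CCN2c2c(cc(cc2C)C)C)c2c(C)cc(cc2C)C)([Br:3])<-[CH:1](=[CH:2]1C(OC)=O)c1cc(Br)c2cccccc-21`. The step is the loss of a beta hydrogen from a nickel alkyl to the metal. An arrow in the drawing shows a ligand atom that lends electrons to the metal, and neighbouring carbons with arrows are held side-on as one unit. Coordinates and energies come from a neural network potential, OrbMol v2.

What sits on the metal in the drawing of the start? In the starting complex Ni5 holds a dimesityl imidazolidinylidene carbene and bromide. Ni5 is also bonded to C2, which bears a methyl ester and is bonded in turn to C1, and C1 carries H1 and a bromoazulenyl group. Which atoms move? By the drawing, Ni5-H1 forms, and C1-H1 breaks; C1 joins Ni5 as part of the bound alkene. The ester stays on C2 and the bromoazulenyl group stays on C1 in both drawings, and Br3 and C4 stay on Ni5.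

Three questions remain open in the drawing. Does the metal already hold H1 at the start? At the start H1 and C1 are held by Ni5 in an agostic contact, which the drawing leaves out. How do the groups lie around the metal? At the start C2 stands across Ni5 from C4, at the end the former H1 from Br3; rearranged forms were left out. How do the groups lie on the alkene? At the end the two groups on the bound alkene stand on opposite sides of the double bond.

How tight is that first contact? At the outset C1-H1 comes to 1.22 Å, and at the outset Ni5-C1 measures 2.12 Å. The angle C1-H1-Ni5 is 96° at the outset. What becomes of the new bond to hydrogen along the way? Ni5-H1 is 1.62 Å at the outset, 1.44 Å at the top and 1.44 Å at the finish. Does the C2-C1 link take on the measure of an alkene? At the outset C2-C1 is 1.48 Å, at the top 1.40 Å, at the finish 1.37 Å. What happens at the bonds that stay on the metal? Ni5-C2 passes from 1.92 Å at the outset to 2.02 Å at the top, and Ni5-C4 runs from 1.93 Å through 1.88 Å at the top to 1.85 Å. At the outset Ni5-Br3 is 2.29 Å, at the top 2.35 Å, at the finish 2.38 Å. No length is given for C1-H1 in the transition state, where the method is less certain.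

Which electronic state was followed? All three points were computed with paired spins, as a singlet. On what footing do the energies stand? OrbMol v2 imitates ωB97M-V/def2-TZVPD; a small network taught at this level on similar steps corrected its electronic energies. Zero-point energy is not part of the electronic energies, while a hydrogen moves in this step. Barriers are counted from the first minimum, as gas-phase electronic energy. The path from the start passes through a saddle point 6.0 kcal/mol above the start. The barrier is that of one initial conformer. Where does the path end? The end lies 4.0 kcal/mol above the start. How firmly can the two barriers be read? In one direction, forward or back, the barrier is near the method's error. What holds the alkene complex against the return of the hydrogen? Counting zero-point energy, less than one kcal/mol is left of the reverse barrier. Only this one step of the cycle was computed.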